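`[H]/N=[C:2](\[N:8](N)N)[N:7](C)[C:5](=C)N`

Which bonds among N8-C5, N7-C5, N8-C2 and N7-C2 have to be made and broken in `[H]/N=[C:2](\[N:8](N)N)[N:7](C)[C:5](=C)N>>C[N:7]=[C:2]=N.C=[C:5](N)[N:8](N)N`, and what sits at the atoms that carry them? In this step a carbon-nitrogen bond forms, two carbon-nitrogen bonds break and a carbon-nitrogen single bond becomes a double bond; the steps of its class, steps that start from one molecule, taken from a public data set and computed anew, all share this pattern of bonds between the same elements. In the steps of one class the same bonds change and the same ones share an atom; the members have at most 10 non-hydrogen atoms. N8-C5 has to be made, N7-C5 and N8-C2 have to be broken, and N7-C2 rises to a double bond. The reactant is one open-chain molecule with C2 at its centre. C2 has a double bond to an imine nitrogen that bears one hydrogen, and single bonds to N7 and N8. N7 is a tertiary nitrogen: besides C2 and C5 it carries a methyl group. C5 has a double bond to a terminal methylene carbon and also carries an amino group. N8 is the centre of a unit of three nitrogens, with two amino groups on it. In the reactant, N8 and C5 have no bond between them, and the path from one to the other runs through C2 and N7. These four are the reacting atoms, and at the saddle point they form a ring of four atoms. The one molecule gives two. In one product, C2 now has two double bonds, one to N7 and one to the imine nitrogen, and N7 has the methyl group as its remaining substituent. In the other, the new N8-C5 bond links the unit of three nitrogens to C5, which now bears the methylene carbon, the amino group and N8.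

In this class one molecule passes through the saddle point; level, geometries and harmonic frequencies: B3LYP-D3(BJ)/def2-SVP, gas phase; both barriers count from the minimum at the reactant end of the path. Vibrations keep half a quantum each even at absolute zero: the zero-point energy; its change on the way to the saddle point goes into the barrier. This step's barrier goes from 64.1 kcal/mol in electronic energy to 60.7 kcal/mol with zero-point energy: by -3.4 kcal/mol. 156 of this class's steps give a median correction of -2.5 kcal/mol; their middle four fifths span -3.6 kcal/mol to -1.6 kcal/mol; the step told here lies inside that range. With only the electronic barrier of a further step in hand: take off 2.5 kcal/mol, keep 1.1 kcal/mol as margin; at least four of five counted steps lay inside. On this step the rule predicts 61.6 kcal/mol, the calculation finds 60.7 kcal/mol, 0.9 kcal/mol away, inside the margin.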